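Notes to self, for when I come back to this one.

The forecaster pictured six atoms in a cyclic array as soon as it saw the two structures. Here is the drawing, labels included: `C/[CH:6]=[CH:4]\[CH2:8][O:5]/[CH:1]=[CH:2]/Cc1ccccc1>>C[C@@H:6]([CH:4]=[CH2:8])[C@@H:2](Cc1ccccc1)[CH:1]=[O:5]`.

As drawn, from left to right, this step is a Claisen-type [3,3]-sigmatropic rearrangement of an allyl vinyl or allyl aryl ether, sulfide or amine.

Reading it off atom by atom. In the reactant O5 sits between C8 and C1. C1 and C2 share a double bond, and C2 carries the benzyl group. C4 and C6 share the other double bond, C6 carries the methyl group, and C4 is joined to the methylene carbon C8. Going over to the product, C2-C6 forms and O5-C8 breaks. C1-O5 rises to a double bond, and C8-C4 rises to a double bond. C2-C1 drops to a single bond, and C4-C6 drops to a single bond. In the product C1 is an aldehyde carbon and a vinyl group stands on C6. The path in these notes is the boat one: at the saddle point the six atoms of the ring lie roughly as in the boat form of cyclohexane, not as in its chair form.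

Back to the forecast, barrier to begin with. The forecaster reasoned that the cis methyl group on C6 would partly relieve the penalty of a boat. It expected the boat to pay all the same, through eclipsing of the two allylic fragments and a flagpole-type interaction between substituents. It thought the barrier should lie above that of a typical chair path. It also reasoned that the entropy lost in an ordered cyclic transition state would add to the electronic barrier. The forecaster concluded with one number for the free-energy barrier.

The forecaster assumed a dissociative transition state, with bond breaking running ahead of bond forming. It expected O5-C8 to be clearly stretched at the saddle point, and it expected C2-C6 to be still long. It reasoned that the groups on C6 and C2 would push C2-C6 slightly past the unsubstituted case. The forecaster guessed a number for each of the two lengths. The forecaster judged from the degree of bond reorganization that the transition state would be central.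

Now to the calculation. Unless something else is named, an energy here is a free energy (harmonic, 1 M) at ωB97M-V/def2-TZVP on geometries from B3LYP-D3(BJ)/def2-SVP in the gas phase and a barrier is counted from the reactant at its lowest located minimum. For this step the calculation has a 36.7 kcal/mol barrier in free energy (harmonic, 1 M) above the reactant at its lowest located minimum at ωB97M-V/def2-TZVP//B3LYP-D3(BJ)/def2-SVP in the gas phase. The blind forecast of 32.0 kcal/mol for the barrier in free energy (harmonic, 1 M) above the reactant at its lowest located minimum at ωB97M-V/def2-TZVP//B3LYP-D3(BJ)/def2-SVP in the gas phase was 4.7 kcal/mol too low. For the step as a whole it has a reaction energy of -16.2 kcal/mol in free energy (harmonic, 1 M) between the reactant and the product, each at its lowest located minimum at ωB97M-V/def2-TZVP//B3LYP-D3(BJ)/def2-SVP in the gas phase.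

The saddle point itself carries a single imaginary frequency of 353i cm-1. The path runs in one stage. Of the stretching of the two forming and breaking bonds in the imaginary mode, C2-C6 makes up 42%.

Next, the bond that goes. The ether link starts with O5-C8 measuring 1.43 Å at the reactant end of the path. The optimised saddle point has O5-C8 measuring 2.07 Å at the transition state. The forecast of 1.95 Å for O5-C8 was 0.12 Å too short, which counts as a hit.

Then the bond that comes. The same structure has C2-C6 measuring 2.52 Å. The forecast of 2.25 Å for C2-C6 was 0.27 Å too short. The path finishes on C2-C6 measuring 1.55 Å at the product end of the path.

Electrons now. By bond order is meant the Wiberg bond order in the IAO basis, by charge the IAO charge, at B3LYP-D3(BJ)/def2-SVP. On the oxygen the calculation has -0.33 e on O5 at the reactant end of the path and -0.44 e on O5 at the transition state. At the carbon across the breaking link there is -0.04 e on C8 at the reactant end of the path and -0.15 e on C8 at the transition state.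

The saddle point has C2-C6 with a bond order of 0.26 and O5-C8 with a bond order of 0.32. On the side of the new double bonds it has C1-O5 with a bond order of 1.46 and C8-C4 with a bond order of 1.46. On the side of the old double bonds it has C2-C1 with a bond order of 1.47 and C4-C6 with a bond order of 1.49.

How far has each bond come? C2-C6 has made 27% of its change in bond order, and O5-C8 has made 66% of its change in bond order. At the transition state, O5-C8 is further along than C2-C6. As for the sequence, along the path O5-C8 changes before C2-C6.

That leaves the place of the saddle point on the path. On average the two forming and breaking bonds stand at 46% of their change in bond order at the transition state. The blind forecast that the transition state would be central holds: the transition state is central.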